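Start with what the drawing gives you: `COC(=O)[C:6](C(C)=O)=[N+:7]=[N-:9].C[C:4]#[C:5]c1ccco1>>COC(=O)[C@:6]1(C(C)=O)[N:7]=[N:9][C:5](c2ccco2)=[C:4]1C`. The diazo carbon C6 carries a methyl ester and a ketone, with the acetyl group as the ketone side. On the alkyne, C4 bears a methyl group and C5 bears the furan ring. As drawn, from left to right, this step is a 1,3-dipolar cycloaddition of a diazo compound to an alkyne. Two bonds form, C6-C4 and N9-C5, and the product is a ring of five atoms running through C6, N7, N9, C5 and C4.

Before any calculation, what could a chemist make of this? The forecaster reasoned that the ester and ketone groups made C6 electron-poor, and mistook N9 for the nucleophilic end, which in a diazo compound is the carbon. It reasoned that the furan ring polarized the triple bond and left C4 the richer carbon facing C6. On its mistaken view of the diazo group, C5 should pair with N9, and that matching should lower the barrier. Substituents on every reacting carbon should work against this. The two carbonyl groups should also twist out of conjugation as C6 pyramidalizes. The forecaster judged the barrier as the balance of these gains and costs. The forecaster reasoned that trading two pi bonds for two sigma bonds would release plenty of energy. It thought that the loaded C6 centre and the diazo group's lost stabilization by its two acceptors would give some of that back.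

Now to the calculation, where energies are given in electronic energy at ωB97M-V/def2-TZVP//B3LYP-D3(BJ)/def2-SVP in the gas phase and a barrier is counted from the separated molecules, unless something else is named. The climb to the saddle point is a barrier of 25.2 kcal/mol in electronic energy above the separated molecules at ωB97M-V/def2-TZVP//B3LYP-D3(BJ)/def2-SVP in the gas phase. On the height of that climb, the blind forecast of 19.0 kcal/mol for the barrier in electronic energy above the separated molecules at ωB97M-V/def2-TZVP//B3LYP-D3(BJ)/def2-SVP in the gas phase lies 6.2 kcal/mol under the calculated value.

A synthetic chemist will want to know how much this number depends on the method. With the geometries left alone, the barrier in electronic energy above the separated molecules in the gas phase, always with the saddle point and the minima on both sides as optimised at B3LYP-D3(BJ)/def2-SVP, comes to 18.7 kcal/mol at B3LYP-D3(BJ)/def2-SVP, 27.2 kcal/mol at B3LYP/6-31G(d), 17.1 kcal/mol at B3LYP-D3(BJ)/6-31G(d), 22.7 kcal/mol at M06-2X/6-31G(d) and 25.2 kcal/mol at ωB97M-V/def2-TZVP. Each of these can be set against the level that made the geometries. For the plain functional with the small basis, from B3LYP-D3(BJ)/def2-SVP to B3LYP/6-31G(d)//B3LYP-D3(BJ)/def2-SVP the barrier, counted from the separated molecules, rises by 8.5 kcal/mol; both barriers are in electronic energy in the gas phase. Its counterpart with the dispersion term reads differently: from B3LYP-D3(BJ)/def2-SVP to B3LYP-D3(BJ)/6-31G(d)//B3LYP-D3(BJ)/def2-SVP the barrier, counted from the separated molecules, falls by 1.6 kcal/mol; both barriers are in electronic energy in the gas phase. The last comparison is the other functional: from B3LYP-D3(BJ)/def2-SVP to M06-2X/6-31G(d)//B3LYP-D3(BJ)/def2-SVP the barrier, counted from the separated molecules, rises by 4.0 kcal/mol; both barriers are in electronic energy in the gas phase.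

That leaves where the step leads. The path ends with a reaction energy that comes to -38.3 kcal/mol in electronic energy between the minima at the two ends of the path at ωB97M-V/def2-TZVP//B3LYP-D3(BJ)/def2-SVP in the gas phase. The geometry level has a reaction energy that comes to -32.8 kcal/mol in electronic energy between the minima at the two ends of the path at B3LYP-D3(BJ)/def2-SVP in the gas phase. The two sides as free molecules have a reaction energy that comes to -41.9 kcal/mol in electronic energy between the separate, relaxed molecules of the two sides at ωB97M-V/def2-TZVP//B3LYP-D3(BJ)/def2-SVP in the gas phase. The blind forecast of -32.0 kcal/mol for the reaction energy in electronic energy between the separate, relaxed molecules of the two sides at ωB97M-V/def2-TZVP//B3LYP-D3(BJ)/def2-SVP in the gas phase lies 9.9 kcal/mol over the calculated value.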